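In `CC/[CH:4]=[CH:5]/[C:2](C)=[CH2:6]` an ethyl group sits on C4, at one end of the carbon chain C4, C5, C2, C6, and a methyl group sits on C2, right next to the methylene end C6. In `O=[N+]([O-])[CH:3]=[CH2:7]` the nitro group sits on C3, beside the methylene end C7. The two molecules meet in `CC/[CH:4]=[CH:5]/[C:2](C)=[CH2:6].O=[N+]([O-])[CH:3]=[CH2:7]>>CC[C@@H:4]1[CH:5]=[C:2](C)[CH2:6][CH2:7][C@@H:3]1[N+](=O)[O-]`.

As drawn, from left to right, this step is a Diels-Alder reaction.

What changes between the two sides? Two bonds form, C6-C7 and C4-C3, and the drawn product holds a six-membered ring. C2-C5 rises to a double bond. C6-C2 drops to a single bond, C5-C4 drops to a single bond and C7-C3 drops to a single bond.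

Where do the structures of this step come from? The saddle point and the minima on both sides were optimised at B3LYP-D3(BJ)/def2-SVP. At the saddle point the reacting atoms form a ring of six atoms, and the transition state is endo. Every other level here is a single point on those structures. That leaves two open questions: how high is the barrier, and how far does its number differ from level to level?

The height comes next. The level is B3LYP-D3(BJ)/def2-SVP in the gas phase, the energies are given in electronic energy and a barrier is counted from the separated molecules, unless something else is named. For the geometry's own level, the calculation arrives at a barrier of 3.8 kcal/mol above the separated molecules, in electronic energy at B3LYP-D3(BJ)/def2-SVP in the gas phase. A single point on these structures yields a barrier of 7.5 kcal/mol above the separated molecules, in electronic energy at M06-2X/6-31G(d)//B3LYP-D3(BJ)/def2-SVP in the gas phase. The next single point returns a barrier of 11.7 kcal/mol above the separated molecules, in electronic energy at M06-2X/def2-TZVP//B3LYP-D3(BJ)/def2-SVP in the gas phase. The series closes with a barrier of 12.6 kcal/mol above the separated molecules, in electronic energy at ωB97M-V/def2-TZVP//B3LYP-D3(BJ)/def2-SVP in the gas phase.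

What of the two ends of the path? The geometry's own level has a reaction energy that comes to -49.4 kcal/mol between the separate, relaxed molecules of the two sides, in electronic energy at B3LYP-D3(BJ)/def2-SVP in the gas phase. The single points on the same minima begin with a reaction energy that comes to -54.7 kcal/mol between the separate, relaxed molecules of the two sides, in electronic energy at M06-2X/6-31G(d)//B3LYP-D3(BJ)/def2-SVP in the gas phase. Next stands a reaction energy that comes to -47.1 kcal/mol between the separate, relaxed molecules of the two sides, in electronic energy at M06-2X/def2-TZVP//B3LYP-D3(BJ)/def2-SVP in the gas phase. The series ends with a reaction energy that comes to -49.1 kcal/mol between the separate, relaxed molecules of the two sides, in electronic energy at ωB97M-V/def2-TZVP//B3LYP-D3(BJ)/def2-SVP in the gas phase.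

By how much does each barrier differ from the one at the geometry's own level? Taking the levels in the same order, from B3LYP-D3(BJ)/def2-SVP to M06-2X/6-31G(d)//B3LYP-D3(BJ)/def2-SVP the barrier, counted from the separated molecules, rises by 3.7 kcal/mol; both barriers are in electronic energy in the gas phase. For the next single point, from B3LYP-D3(BJ)/def2-SVP to M06-2X/def2-TZVP//B3LYP-D3(BJ)/def2-SVP the barrier, counted from the separated molecules, rises by 7.9 kcal/mol; both barriers are in electronic energy in the gas phase. And for the remaining one, from B3LYP-D3(BJ)/def2-SVP to ωB97M-V/def2-TZVP//B3LYP-D3(BJ)/def2-SVP the barrier, counted from the separated molecules, rises by 8.8 kcal/mol; both barriers are in electronic energy in the gas phase.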